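Start with what the drawings alone allow. One partner, `[CH:3]#[N+:9][O-:6]`, is a chain of three heavy atoms: C3 carries a hydrogen and is triply bonded to N9, N9 bears a formal positive charge, and O6 at the other end bears the negative one. The other partner, `C=CCOC(=O)[CH:5]=[CH2:4]`, holds two alkene units. The one that reacts is C5-C4: C5 sits directly on the ester carbonyl carbon, and C4 is an unsubstituted methylene end. The second alkene, out in the allyl group beyond the ester oxygen, appears unchanged in the product `C=CCOC(=O)[C@H:5]1[CH:3]=[N:9][O:6][CH2:4]1`.

What has to happen to get from one drawing to the other? C3-C5 forms and O6-C4 forms, and these two new bonds close a ring of five atoms, made of C3, N9, O6, C4 and C5. Inside that ring C3-N9 drops to a double bond, and C5-C4 drops to a single bond. C5 ends up as a stereocentre that carries the ester group, next to C3.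

The drawings stop there, and a sceptic has several things left to ask. How high is the climb? Where on the path does the top lie? Does the path pass through any resting place between the partners and the ring? How far has each new bond come at a given point?

An energy means nothing until its conventions are fixed: barriers are counted from the complex of the two partners; unless something else is named they are given in electronic energy, in the gas phase, at B3LYP-D3(BJ)/def2-SVP. A statement on the progress of a bond needs its yardstick as well: by bond order is meant the Wiberg bond order in the IAO basis.

Now the height. The computed path has a 14.6 kcal/mol barrier in electronic energy above the complex of the two partners at B3LYP-D3(BJ)/def2-SVP in the gas phase. On the same geometries, the second treatment yields a 16.9 kcal/mol barrier in electronic energy above the complex of the two partners at ωB97M-V/def2-TZVP//B3LYP-D3(BJ)/def2-SVP in the gas phase.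

Where is that top? In the calculation, the transition state lies at 37% of the stretch of the path in which the bonds change. Measured against the bonds themselves, judged by how far the bond changes have come, the transition state is early. As for resting places, the path has a single stage.

What do the two contacts between the partners look like once the top has been passed? The things to check are the separations C3 to C5 and O6 to C4, and how much bonding each already carries. 51% into the stretch of the path in which the bonds change, the electronic energy at B3LYP-D3(BJ)/def2-SVP in the gas phase stands at 11.5 kcal/mol above the complex of the two partners; C3-C5 is 2.01 Å long (bond order 0.51), O6-C4 is 2.13 Å long (0.43).

A separate reading exists for the midpoint of each new bond. For the carbon-carbon contact, C3-C5 is half changed at 50% of the stretch of the path in which the bonds change. For the oxygen-carbon contact, O6-C4 is half changed at 54% of that stretch.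

What remains is the product end of the stretch. There the question is whether the two contacts have the lengths of ordinary ring bonds, and where the energy stands relative to the starting complex. 99% into the stretch of the path in which the bonds change, the electronic energy at B3LYP-D3(BJ)/def2-SVP in the gas phase stands at 26.9 kcal/mol below the complex of the two partners; C3-C5 is 1.55 Å long (bond order 0.94), O6-C4 is 1.62 Å long (0.85).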